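I have the drawn step in front of me: `CCCCC[C@H](c1cccc(OCc2ccccn2)c1)[OH:8].CC(C)[C:5](=O)[n+:1]1ccc(N2CCCC2)cc1.CC(C)C(=O)[O-:4]>>CCCCC[C@H](c1cccc(OCc2ccccn2)c1)[O:8][C:5](=O)C(C)C.CC(C)C(=O)[OH:4].c1c[n:1]ccc1N1CCCC1`. Two bonds have to form, O8-C5 and H8-O4. Two bonds have to break, C5-N1 and O8-H8. As drawn, the step is an acyl transfer from an acyl pyridinium ion to an alcohol, with a carboxylate taking the proton.

I read the neighbours of each reacting atom. O8 stands on a carbon that also bears a pentyl chain and a phenyl ring. That ring carries a pyridylmethoxy group, meta to the carbon with O8. H8 sits on O8. C5 is the carbonyl carbon of the isobutyryl group, and it bears an isopropyl group. N1 is a pyridinium nitrogen, drawn with a plus sign, and its ring has a pyrrolidine ring on the carbon para to N1. O4 belongs to the isobutyrate and is drawn with a minus sign.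

I need the geometry now, one picture at a time. What separates these atoms on the reactant side? I note C5-N1 measuring 1.48 Å at the path's start and an O8-H8 distance of 1.00 Å at the start of the path.

How close does O8 come to C5 at the saddle point? Where does H8 stand between O8 and O4? And how stretched is C5-N1? The optimised structure has 1.95 Å for O8-C5 and 1.20 Å for H8-O4 and 1.54 Å for C5-N1 and 1.21 Å for O8-H8 in the transition structure.

I set the product side next to that picture. There I note an O8-C5 separation of 1.37 Å at the product end of the path and an H8-O4 distance of 0.98 Å at the path's product end.

Distances are one measure, and I want a second one. For that measure, the bond orders are Wiberg's, taken from GFN2-xTB.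

How far has each bond changed at the saddle point? I take the two new bonds together, and the calculation shows O8-C5 with a bond order of 0.33 in the transition structure and H8-O4 with a bond order of 0.44. I turn to the two bonds that break. Here I note C5-N1 with a bond order of 0.80 and O8-H8 with a bond order of 0.38.

That settles the structure, and I move on to the energy. For this part, barriers are counted from the starting minimum, as gas-phase electronic energy; at the reactant end the molecules form a single complex. The source of the energies and coordinates is a neural network potential, OrbMol v2. The potential imitates ωB97M-V with def2-TZVPD. Electronic energies were corrected by a small network taught on related steps at the potential's target DFT level.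

How high is the climb? The calculation gives a 6.9 kcal/mol barrier. The start is one located arrangement of the partners, in one conformer, which need not be the lowest.

Where does the step come out? I write down an energy of reaction of -17.5 kcal/mol from the first minimum to the last, where the products lie together as one complex. The electronic energies include no zero-point energy, while a hydrogen moves in this step. The path ends with the pyridine off the carbon, and a shallow adduct in between cannot be ruled out at the reference level.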